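Start with what hangs on the reacting carbons. In the diene `[CH2:4]=[CH:5]/[CH:2]=[CH:1]\C` the end carbon C1 carries a methyl group, while the other end, C4, is a plain methylene. In the enal `C/[CH:7]=[CH:3]/C=O` C3 carries the aldehyde group and C7 carries a methyl group. The product `C[C@@H:1]1[CH:2]=[CH:5][CH2:4][C@@H:7](C)[C@@H:3]1C=O` is a cyclohexene in which C1, C3 and C7 sit next to one another, each with its substituent. To get there, C4-C7 forms and C1-C3 forms, and C5-C2 rises to a double bond, while C4-C5, C2-C1 and C7-C3 drop to single bonds.

The forecaster reasoned that the aldehyde on the enal would make the pairing with the methyl-bearing diene a good one. It expected the methyl group on the diene terminus to cost something when that carbon approaches its partner. The methyl group on the enal should, in the forecaster's view, also hamper the bond forming at that carbon. The forecaster thought that the exo approach would add a further penalty. For the reaction energy, the forecaster argued that trading two pi bonds for two sigma bonds should release a lot, and it expected the three neighbouring substituents to take some of that back.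

A word on conventions: what follows is electronic energy at ωB97M-V/def2-TZVP on geometries from B3LYP-D3(BJ)/def2-SVP in the gas phase wherever nothing else is named, with each barrier counted from the separated molecules. For the climb to the six-membered saddle point the calculation finds a 25.5 kcal/mol barrier in electronic energy above the separated molecules at ωB97M-V/def2-TZVP//B3LYP-D3(BJ)/def2-SVP in the gas phase. The blind forecast of 22.0 kcal/mol for the barrier in electronic energy above the separated molecules at ωB97M-V/def2-TZVP//B3LYP-D3(BJ)/def2-SVP in the gas phase came out 3.5 kcal/mol too low. Across the whole step the computed result is a reaction energy in electronic energy between the separate, relaxed molecules of the two sides at ωB97M-V/def2-TZVP//B3LYP-D3(BJ)/def2-SVP in the gas phase that comes to -40.5 kcal/mol. On that count, the blind forecast of -38.0 kcal/mol for the reaction energy in electronic energy between the separate, relaxed molecules of the two sides at ωB97M-V/def2-TZVP//B3LYP-D3(BJ)/def2-SVP in the gas phase came out 2.5 kcal/mol too high.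

The starting point of the count can also be the pair of partners already in contact, which gives a 26.4 kcal/mol barrier in electronic energy above the complex of the two partners at ωB97M-V/def2-TZVP//B3LYP-D3(BJ)/def2-SVP in the gas phase. The level is the other choice: with the saddle point and the minima on both sides kept as optimised at B3LYP-D3(BJ)/def2-SVP, the barrier in electronic energy above the separated molecules in the gas phase comes to 17.6 kcal/mol at B3LYP-D3(BJ)/def2-SVP, 22.1 kcal/mol at B3LYP-D3(BJ)/def2-TZVP, 25.4 kcal/mol at ωB97X-D/def2-TZVP and 25.5 kcal/mol at ωB97M-V/def2-TZVP. Against the geometry's own level, going from B3LYP-D3(BJ)/def2-SVP to B3LYP-D3(BJ)/def2-TZVP//B3LYP-D3(BJ)/def2-SVP, in electronic energy in the gas phase, raises the barrier, counted from the separated molecules, by 4.5 kcal/mol. Likewise, going from B3LYP-D3(BJ)/def2-SVP to ωB97X-D/def2-TZVP//B3LYP-D3(BJ)/def2-SVP, in electronic energy in the gas phase, raises the barrier, counted from the separated molecules, by 7.8 kcal/mol.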